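`C[C@@]1(C2CC2)C[C@:4]2(C)[N:9]=[N:7][C@H:2]1[N:1]=[N:5]2`

A methyl group sits on C4 and a single hydrogen on C2, and the ring carbon bonded to C2 bears a methyl group and a cyclopropyl group; the step as drawn is `C[C@@]1(C2CC2)C[C@:4]2(C)[N:9]=[N:7][C@H:2]1[N:1]=[N:5]2>>C[C@@]1(C2CC2)C[C:4](C)=[N:9][N:7]=[CH:2]1.[N:1]#[N:5]`. The step drawn here, read from left to right, is a retro-Diels-Alder loss of dinitrogen from the bridged adduct of an azine and an alkene or allene. The reactant `C[C@@]1(C2CC2)C[C@:4]2(C)[N:9]=[N:7][C@H:2]1[N:1]=[N:5]2` is a bicycle in which three bridges of two atoms each span two bridgehead carbons. C4 and C2 are these bridgeheads. Two of the bridges are double-bonded nitrogen pairs, N1 with N5 and N7 with N9, and the third is all carbon. The product side holds two molecules: dinitrogen `[N:1]#[N:5]`, made up of N1 and N5, and `C[C:4]1=[N:9][N:7]=[CH:2][C@](C)(C2CC2)C1`, a single six-membered ring of four carbons and two adjacent nitrogens. Two bonds break, C4-N5 and N1-C2, one at each bridgehead, and both belong to the same bridge. No bond forms between atoms that were unbonded in the reactant. C4-N9 rises to a double bond, C2-N7 rises to a double bond, and N7-N9 drops to a single bond. N5-N1, a double bond in the reactant, is the triple bond of dinitrogen on the product side. The reactant is drawn with three stereocentres, among them C4 and C2; on the product side, the carbon bearing the cyclopropyl group is the one stereocentre drawn. The class is one in which one molecule becomes two; the two reaction energies told here are taken between the separate, relaxed molecules of the two sides, as the product side's energy less the reactant side's; energies, geometries and harmonic frequencies alike come from B3LYP-D3(BJ)/def2-SVP, gas phase; each species counts as an ideal gas at 1 atm, 298.15 K. In electronic energy the reaction energy is -33.4 kcal/mol, in free energy -48.7 kcal/mol: this step's correction comes to -15.3 kcal/mol. By itself the entropy term is -13.1 kcal/mol: each of the two products has translation and rotation of its own, where the one reactant had a single share; the remaining -2.2 kcal/mol of the correction comes from zero-point energy and thermal enthalpy. Over 8,144 computed steps of every class in which one molecule becomes two (up to 24 non-hydrogen atoms), around a median of -15.1 kcal/mol, four in five of the corrections lie from -17.1 kcal/mol to -13.3 kcal/mol; for a step whose class is not counted, that gives: electronic reaction energy less 15.1 kcal/mol, margin 2.0 kcal/mol. The margin is too narrow for some kinds of splitting, though, which take off about 18 kcal/mol. Within the class, over 538 counted steps, the correction has its median at -15.3 kcal/mol; -15.8 kcal/mol to -14.9 kcal/mol holds four of five; this step's own correction lies inside that range. The finer rule puts the reaction energy in free energy of a further step of the class at its electronic reaction energy less 15.3 kcal/mol, margin 0.5 kcal/mol (how far that range reaches from its median); it is the correction's spread that the margin measures: how accurate the reaction energy is at this level is another matter. The coarser rule, worked on this step, gives -48.5 kcal/mol where the calculation has -48.7 kcal/mol: 0.2 kcal/mol apart, inside the coarser rule's margin of 2.0 kcal/mol. With the class's median, -33.4 kcal/mol less 15.3 kcal/mol, the estimate for this step, -48.7 kcal/mol, meets the computed value to the tenth; on this step the class's rule is the closer of the two.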